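Every atom keeps its partners on both sides of this step, and start and end share one drawing. Here is the molecule: `C1(=O)OC([C@H]2C[N:1]([C:4]([N:6]([CH2:7]c3ccc(cc3)F)[CH3:3])=[O:5])[CH2:2]CN12)(c1ccccc1)c1ccccc1` Find the carbonyl carbon C4 with its oxygen O5: it carries the ring nitrogen N1 on one hand and the open-chain nitrogen N6 on the other. N6 holds the methyl carbon C3 and the methylene C7, and C7 leads on to a fluorophenyl ring. What happens here is a turn around the bond from carbon to nitrogen of a urea. The bond C4-N6 is your axis, and N6 swings about it with its methyl and its benzyl arm. N1 belongs to a saturated ring, where C2 is its neighbour, and that ring shares a bond with a cyclic carbamate bearing the diphenyl carbon. The source of both geometries and energies is OrbMol v2 (a neural network potential). Before you read what it gives, hear the forecast made from the drawing alone.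

The forecaster began at the axis and saw both nitrogens competing to donate their lone pairs into one carbonyl, which left each giving less than in a simple amide and the partial double bond along C4-N6 weak. Crowding seemed to weaken it further, for the groups on N6 clashed with the ring methylene C2 and its neighbour on N1, and the minimum was pictured as already twisted, with N6 slightly pyramidal and part of that strain released along the way. At the saddle point the forecaster placed the N6 lone pair roughly in the carbonyl plane, with N6 clearly pyramidal and the methyl and benzyl groups straddling the plane of the urea. N1 was expected to take up the full donation, its bond to C4 shortening while the carbonyl changed little. The benzyl group could turn away, and the distant diphenyl part was given only a minor dispersion contribution. The axis was pictured as losing its double-bond character and stretching toward a plain single bond to an amine nitrogen, with a barrier well below that of an amide.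

Now the calculation. The potential approximates ωB97M-V in def2-TZVPD. Which group faces O5 at each end? The side of O5 is held by C7 in the starting form and by C3 in the final form. The dihedral angle O5-C4-N6-C3 reads 66° at the top of the barrier, against about 150° in the starting form and about 5° in the final form. The torsion O5-C4-N6-C7 reads -64° at the top of the barrier, against about -10° in the starting form and about -135° in the final form. At the top of the barrier both groups on N6 lean toward O5, one on each face of the carbonyl plane. What does the climb cost? Energies are gas-phase electronic energy, counted from the first minimum. The rotation demands a climb of 8.4 kcal/mol to the saddle point. A single initial conformer underlies the barrier. The guess of 8.0 kcal/mol for the barrier was 0.4 kcal/mol too low. End minus start comes to 0.2 kcal/mol, and the two count as level.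

What does the axis do meanwhile? C4-N6 is 1.37 Å in the starting form, 1.43 Å at the top of the barrier and 1.39 Å in the final form. The guess for the axis at the transition state, 1.45 Å, ended up 0.02 Å too long. And its partner on the far side of C4? At the top of the barrier C4-N1 reads 1.36 Å; it is 1.40 Å in the starting form and 1.39 Å in the final form. In the starting form the departure from flat about C4-N1 is about 10°, at the top of the barrier about 10°, in the final form about 5°. And the carbonyl itself? C4-O5 stays at 1.22 Å throughout. What of N6? The total of the bond angles around N6 is 357° in the starting form, about 340° at the top of the barrier and 350° in the final form. Only one of the two paths over the top was calculated.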